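On one partner, `[S-:8][N+:4]#[C:5]c1ccccc1`, a phenyl ring sits on C5, and C5 is triply bonded to N4, which carries S8. On the other, here `[CH:6]#[C:9][Si](C)(C)C`, the alkyne has a hydrogen on C6 and the group that varies on C9. The drawn reaction for the trimethylsilyl member is `c1ccc([C:5]#[N+:4][S-:8])cc1.C[Si](C)(C)[C:9]#[CH:6]>>C[Si](C)(C)[c:9]1[c:5](-c2ccccc2)[n:4][s:8][cH:6]1`. Two bonds form in every member: C5-C9 and S8-C6. The product is a five-membered ring holding one sulfur, one nitrogen and three carbons. C5 with its phenyl ring and C9 with the varied group end up as ring neighbours, and C6 keeps its hydrogen beside S8.

What differs from member to member? One position: the group on C9, the alkyne carbon that bonds to C5. Five members carry an aryl ring there: the 2-pyridyl group, as in `[CH:6]#[C:9]c1ccccn1`, the 4-fluorophenyl, 4-chlorophenyl and 4-bromophenyl groups with the halogen opposite the alkyne, and the 3-chlorophenyl group with its chlorine on the third ring position. Two members bear a carbon with two oxygens on C9: the open dimethoxymethyl group, as in `[CH:6]#[C:9]C(OC)OC`, and the 1,3-dioxolan-2-yl group, which ties the oxygens into a ring. Two are alkyl groups: the isopropyl group is branched at the carbon on C9, and the isobutyl group has a methylene between C9 and the branch. The trimethylsilyl group puts silicon on C9.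

What would order the barriers, from these structures alone? The forecaster reasoned that the pull of the group on the electron density of the alkyne would matter. It reasoned that the room taken up next to C5 would count as well. The forecaster expected that the aryl groups would give the lowest barriers because the ring would spread the partial charge at C9. It thought that the 2-pyridyl group would come lowest because its ring would be the poorest in electrons. It expected that the 3-chlorophenyl group would come next because its chlorine could withdraw from that place without donating. It expected that the 4-bromophenyl group and then the 4-chlorophenyl group would stand behind it. It judged that the 4-fluorophenyl group would be the last of the aryl groups because the lone pairs of fluorine would offset part of its pull. The forecaster expected that the two groups with oxygens would land above the aryl groups because they could withdraw but could not conjugate. It argued that the open dimethoxymethyl group would sit below the cyclic 1,3-dioxolan-2-yl group. It reasoned that the alkyl groups would come above those because they would donate weakly. It expected that the isopropyl group would stand above the isobutyl group because its branch would sit directly on the attaching carbon. It judged that the trimethylsilyl group would give the highest barrier because it would take up the most room next to C5.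

For the energies, the level is ωB97M-V/def2-TZVP//B3LYP-D3(BJ)/def2-SVP in the gas phase, the energies are given in electronic energy and a barrier is counted from the complex of the two partners, unless something else is named. The blind forecast that the barriers would rise in the order the 2-pyridyl member, the 3-chlorophenyl member, the 4-bromophenyl member, the 4-chlorophenyl member, the 4-fluorophenyl member, the dimethoxymethyl member, the 1,3-dioxolan-2-yl member, the isobutyl member, the isopropyl member and the trimethylsilyl member does not hold: in rising order of the barrier in electronic energy above the complex of the two partners at ωB97M-V/def2-TZVP//B3LYP-D3(BJ)/def2-SVP in the gas phase: the dimethoxymethyl member, 15.7 kcal/mol, and the 2-pyridyl member, 15.8 kcal/mol, about the same; the trimethylsilyl member, 17.0 kcal/mol, and the 1,3-dioxolan-2-yl member, 17.3 kcal/mol, and the 4-bromophenyl member, 17.3 kcal/mol, and the 4-chlorophenyl member, 17.3 kcal/mol, and the 3-chlorophenyl member, 17.5 kcal/mol, and the 4-fluorophenyl member, 17.7 kcal/mol, about the same; the isopropyl member, 19.1 kcal/mol, and the isobutyl member, 19.5 kcal/mol, about the same. The calculation finds a range of 3.8 kcal/mol between the lowest and the highest value of the barrier in electronic energy above the complex of the two partners at ωB97M-V/def2-TZVP//B3LYP-D3(BJ)/def2-SVP in the gas phase in the series.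

Which geometry goes with these barriers? The distance to look at is S8-C6, where sulfur meets the terminal carbon of the alkyne. Three of the aryl members come with S8-C6 at 2.48 Å at the transition state of the 3-chlorophenyl member, S8-C6 at 2.48 Å at the transition state of the 4-bromophenyl member and S8-C6 at 2.48 Å at the transition state of the 4-chlorophenyl member. The other two have S8-C6 at 2.52 Å at the transition state of the 4-fluorophenyl member and S8-C6 at 2.51 Å at the transition state of the 2-pyridyl member. The members with two oxygens stand at S8-C6 at 2.65 Å at the transition state of the dimethoxymethyl member and S8-C6 at 2.66 Å at the transition state of the 1,3-dioxolan-2-yl member. The remaining three have S8-C6 at 2.66 Å at the transition state of the isopropyl member, S8-C6 at 2.64 Å at the transition state of the isobutyl member and S8-C6 at 2.65 Å at the transition state of the trimethylsilyl member. Does the S8-C6 distance at the transition state go along with the barrier?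

Among the ten members, in twelve of the sixteen pairs that differ in both, the lower barrier in electronic energy above the complex of the two partners at ωB97M-V/def2-TZVP//B3LYP-D3(BJ)/def2-SVP in the gas phase goes with the shorter S8-C6 distance at the transition state, in the other four with the longer; in twelve further pairs the barrier differs though that distance does not.

Now to bond orders and charges: bond orders are Wiberg bond orders in the IAO basis and charges are IAO charges, at B3LYP-D3(BJ)/def2-SVP. How far have the two new bonds come? The transition state is early in all ten members. C5-C9 has made 18% of its change in bond order at the transition state of the trimethylsilyl member, and S8-C6 has made 20% of its change in bond order. S8-C6 and C5-C9 are about equally far along at the transition state of the trimethylsilyl member. Among the aryl members, C5-C9 has made 17% of its change in bond order at the transition state of the 4-bromophenyl member, and S8-C6 has made 27% of its change in bond order.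

The charge on C9 comes next. In rising order of the charge on C9 at the reactant end of the path: the trimethylsilyl member, -0.34 e; the 1,3-dioxolan-2-yl member, -0.09 e; the dimethoxymethyl member, -0.06 e, and the 4-bromophenyl member, -0.05 e, and the 4-chlorophenyl member, -0.05 e, and the 4-fluorophenyl member, -0.05 e, and the 2-pyridyl member, -0.04 e, and the 3-chlorophenyl member, -0.04 e, and the isobutyl member, -0.04 e, and the isopropyl member, -0.04 e, about the same. Across the series the barrier in electronic energy above the complex of the two partners at ωB97M-V/def2-TZVP//B3LYP-D3(BJ)/def2-SVP in the gas phase shows no usable straight-line relation with the charge on C9 at the reactant end of the path.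

Now the reaction energies. The calculation arrives at a reaction energy for the 1,3-dioxolan-2-yl member of -81.1 kcal/mol in electronic energy between the minima at the two ends of the path at ωB97M-V/def2-TZVP//B3LYP-D3(BJ)/def2-SVP in the gas phase. Beside it stands a reaction energy for the dimethoxymethyl member of -79.5 kcal/mol in electronic energy between the minima at the two ends of the path at ωB97M-V/def2-TZVP//B3LYP-D3(BJ)/def2-SVP in the gas phase. Next comes a reaction energy for the 2-pyridyl member of -78.0 kcal/mol in electronic energy between the minima at the two ends of the path at ωB97M-V/def2-TZVP//B3LYP-D3(BJ)/def2-SVP in the gas phase. Then there is a reaction energy for the isopropyl member of -77.2 kcal/mol in electronic energy between the minima at the two ends of the path at ωB97M-V/def2-TZVP//B3LYP-D3(BJ)/def2-SVP in the gas phase. The series also holds a reaction energy for the trimethylsilyl member of -71.9 kcal/mol in electronic energy between the minima at the two ends of the path at ωB97M-V/def2-TZVP//B3LYP-D3(BJ)/def2-SVP in the gas phase. Does the reaction energy go along with the barrier here?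

Among the ten members, in fourteen of the eighteen pairs that differ in both, the lower barrier in electronic energy above the complex of the two partners at ωB97M-V/def2-TZVP//B3LYP-D3(BJ)/def2-SVP in the gas phase goes with the lower reaction energy between the minima at the two ends of the path, in the other four with the higher; in ten further pairs the barrier differs though the reaction energy does not.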